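Six reacting atoms make up the ring in which the bonds change, and the whole step reads `C1C[C:7](=[CH2:9])[C:1](=[CH2:6])C1.CC[CH:4]=[S:8]>>CC[C@H:4]1[CH2:9][C:7]2=[C:1](CCC2)[CH2:6][S:8]1`. On the left stands a five-membered carbon ring with two neighbouring ring atoms, C7 and C1, joined to each other. C7 carries the methylene end C9, and C1 carries the methylene end C6. The partner brings a carbon-sulfur double bond, C4-S8, with an ethyl group and a hydrogen on C4. Two bonds form: C9-C4 and C6-S8. C4-S8 drops to a single bond. C9-C7 drops to a single bond, C1-C6 drops to a single bond, and C7-C1 rises to a double bond. The product has a new six-membered ring of C4, C9, C7, C1, C6 and S8, fused to the old carbon ring, with the ethyl group still on C4. The step drawn here, read from left to right, is a hetero-Diels-Alder reaction of a diene with a thiocarbonyl compound. The transition state here is endo, with ethyl as the reference group.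

Two things are open for me. How high is this saddle point? And when somebody says "the barrier", which number do they mean, given that one saddle point carries several?

Convention for these notes: unless something else is named, an energy here is an electronic energy at ωB97M-V/def2-TZVP on geometries from B3LYP-D3(BJ)/def2-SVP in the gas phase and a barrier is counted from the separated molecules. The bare starting entry for this step is a 6.2 kcal/mol barrier at ωB97M-V/def2-TZVP//B3LYP-D3(BJ)/def2-SVP in the gas phase, in electronic energy, above the separated molecules. The next rung of the ladder is an 8.0 kcal/mol barrier at ωB97M-V/def2-TZVP//B3LYP-D3(BJ)/def2-SVP in the gas phase, in electronic energy with zero-point energy, above the separated molecules. Then comes a 7.4 kcal/mol barrier at ωB97M-V/def2-TZVP//B3LYP-D3(BJ)/def2-SVP in the gas phase, in enthalpy, above the separated molecules. One rung on, the calculation has a 21.4 kcal/mol barrier at ωB97M-V/def2-TZVP//B3LYP-D3(BJ)/def2-SVP in the gas phase, in free energy (harmonic, 1 atm), above the separated molecules. Swapping the treatment of the vibrations leads to a 21.6 kcal/mol barrier at ωB97M-V/def2-TZVP//B3LYP-D3(BJ)/def2-SVP in the gas phase, in free energy (low modes after Grimme, 1 atm), above the separated molecules.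

One more choice remains, and I want its meaning written down. A free energy for dissolved species refers to a standard state in which every species sits at unit molar concentration, in place of a fixed pressure. Switching to that reference brings me to a 19.5 kcal/mol barrier at ωB97M-V/def2-TZVP//B3LYP-D3(BJ)/def2-SVP in the gas phase, in free energy (harmonic, 1 M), above the separated molecules. The last entry on the ladder is a 19.7 kcal/mol barrier at ωB97M-V/def2-TZVP//B3LYP-D3(BJ)/def2-SVP in the gas phase, in free energy (low modes after Grimme, 1 M), above the separated molecules.

Where does the step lead? The step ends on a reaction energy of -43.1 kcal/mol at ωB97M-V/def2-TZVP//B3LYP-D3(BJ)/def2-SVP in the gas phase, in electronic energy, between the minima at the two ends of the path. The calculation also gives a reaction energy of -39.7 kcal/mol at B3LYP-D3(BJ)/def2-SVP in the gas phase, in electronic energy, between the minima at the two ends of the path.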